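Start with what sits on the reacting atoms in `C[N-:2][N+:7]#[C:1]c1ccc(F)cc1.N#C/[CH:4]=[CH:9]/C#N>>C[N:2]1[N:7]=[C:1](c2ccc(F)cc2)[C@@H:4](C#N)[C@@H:9]1C#N`. N2 carries a methyl group, C1 carries a phenyl ring with fluorine at the ring position opposite C1, and C4 and C9 each carry one cyano group and one hydrogen. The step drawn here, read from left to right, is a 1,3-dipolar cycloaddition of a nitrile imine to an alkene.

What are the two molecules? On the left you have `C[N-:2][N+:7]#[C:1]c1ccc(F)cc1`, built on the three-atom chain N2, N7, C1. Its formal charges sit side by side: negative on N2, positive on N7. C1 and N7 are joined by a triple bond as drawn, and N2 is joined to N7 by a single bond. On the right you have `N#C/[CH:4]=[CH:9]/C#N`, an alkene whose two carbons, C4 and C9, are joined by a double bond. Its two cyano groups stand trans across that double bond, and each alkene carbon bears the same pair of groups, so you can swap the two ends of this molecule and draw the same structure.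

Which bonds change? Two bonds form: C1-C4 and N2-C9. C1-N7 drops to a double bond, and C4-C9 drops to a single bond.

What is new in the product, `C[N:2]1[N:7]=[C:1](c2ccc(F)cc2)[C@@H:4](C#N)[C@@H:9]1C#N`? You get a five-membered ring of N2, N7, C1, C4 and C9, free of formal charges. N2 now bears its methyl group and two ring bonds; C1 bears the fluorinated phenyl ring and a double bond to N7; C4 and C9 each bear a cyano group and a hydrogen, and each is a stereocentre as drawn.

The geometries come from B3LYP-D3(BJ)/def2-SVP; the barriers, electronic energies in the gas phase, count from the complex of the two partners. Counted from the separated molecules this step's barrier at B3LYP/def2-SVP is 2.0 kcal/mol: the two first bind to a complex 3.5 kcal/mol below them, and it is from that complex that the climb to the saddle point starts; so the barriers here count from it. One caution: in a basis of this size each partner borrows the other's basis functions once the two are close, which lowers the complex and the transition state by a few kcal/mol against the separated molecules (basis-set superposition). This step's barrier reads 5.5 kcal/mol at B3LYP/def2-SVP and 3.2 kcal/mol at B3LYP-D3(BJ)/def2-SVP, a move by -2.3 kcal/mol. The class's own record, 285 steps computed alike: a median move of -2.2 kcal/mol, eight of ten from -3.2 kcal/mol to -1.2 kcal/mol: this step lies inside that span. The barrier at B3LYP/def2-SVP with the class's median added came within 1.0 kcal/mol of the barrier at B3LYP-D3(BJ)/def2-SVP in eight of ten or more of these steps: allow for as much on a next step of the class. For this step too the sum came within the allowance: 3.3 kcal/mol, 0.1 kcal/mol from its barrier at B3LYP-D3(BJ)/def2-SVP; taken as it is, the barrier at B3LYP/def2-SVP misses that at B3LYP-D3(BJ)/def2-SVP by 2.3 kcal/mol; this step is itself among the 285 steps counted.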